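Here is the step as drawn: `C(C[C@H](CO)N([C:5]([O:8][C:6](C)(C)[CH3:4])=[O:1])c1c2ccccc2nc(n1)N)C>>c1c2c(c(N([C:5]([OH:1])=[O:8])[C@@H](CO)CCC)nc(N)n2)ccc1.[CH2:4]=[C:6](C)C`. C5 is the carbonyl carbon of a carbamate. It carries O1 as its double-bonded oxygen, O8 as its single-bonded oxygen, and a nitrogen. That nitrogen bears a fused ring system with an amino group, and a side-chain carbon with a hydroxymethyl group and a propyl group. O8 is also bonded to C6, a quaternary carbon with two methyl groups and C4, a third methyl carbon that holds H4.

The drawing shows a loss of isobutene from a tert-butyl carbamate.

One bond forms and two break: O1-H4 forms, while O8-C6 and C4-H4 break. H4 changes partner, from C4 to O1. In the drawn products, C5-O1 falls to a single bond, C5-O8 turns into a double bond, and C6-C4 becomes double. The nitrogen and its groups stay bonded as they are.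

What are the lengths of the breaking bonds in the reactant? The computation finds an O8-C6 length of 1.47 Å at the reactant end and a C4-H4 distance of 1.09 Å at the path's reactant end. How far apart are the three pairs of atoms at the transition state? The saddle point shows lengths of 1.39 Å for O1-H4 and 2.19 Å for O8-C6 and 1.26 Å for C4-H4. In the product, the former H4 is bonded to O1, with an O1-H4 separation of 0.98 Å in the path's last minimum.

Next, GFN2-xTB gave the Wiberg bond orders. What do the three drawn bond changes look like in these terms? The transition state has a bond order of 0.28 for O1-H4 at the saddle, a bond order of 0.19 for O8-C6 and a bond order of 0.54 for C4-H4. The two carbon-oxygen bonds at C5 come in with a bond order of 1.34 for C5-O1 and a bond order of 1.45 for C5-O8, and the two isobutene carbons carry a bond order of 1.37 for C6-C4.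

How high is the barrier, and where do the products lie?

Energies and geometries were taken from OrbMol v2, a neural network potential. The potential imitates ωB97M-V with def2-TZVPD. A small network taught on like steps at the potential's target DFT level adjusted the electronic energies and left the geometries unchanged.

For the energies, gas-phase free energy (1 atm, 298 K, low modes treated after Grimme) is meant, measured from the path's first minimum. The step carries a barrier that comes to 34.9 kcal/mol. For the products, the calculation returns a 7.1 kcal/mol reaction energy, between the minima at either end, the products lying together as one complex. One initial conformer stands behind the barrier. The thermal terms were taken from the uncorrected potential.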